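Take the step as drawn first: `O=c1cc(-c2cc(O)cc(OC[CH:1]=[CH2:6])[c:3]2)[nH]c2ccc(N3CCCC3)cc12>>O=c1cc(-c2cc(O)cc3[c:3]2[C@H:1]([CH2:6])CO3)[nH]c2ccc(N3CCCC3)cc12`. You are looking at a benzene ring with three substituents and one radical carbon, C3. What sits next to C3? It has two ring neighbours: one bears the allyloxy group, and the other bears the fused bicycle with its ring carbonyl, its ring nitrogen and its pyrrolidine substituent. A hydroxyl group sits para to C3.

And the allyl group? Its oxygen is joined to a methylene, that methylene is joined to C1, and C1 carries one hydrogen and a double bond to C6, the terminal methylene. Which bonds have to change? C1-C3 forms, and C6-C1 becomes single. Nothing drawn breaks. In the product, C3 is bonded to the inner alkene carbon C1, and C6 is a radical methylene outside the new ring.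

This is a five-membered ring closure by an aryl radical on an allyl group.

How far apart are C1 and C3 at the saddle point? The optimised saddle point shows C1-C3 at 2.29 Å at the transition state, set beside a C1-C3 separation of 1.52 Å at the product end of the path. And the double bond? Here you have a C6-C1 distance of 1.33 Å at the path's start, C6-C1 at 1.35 Å at the transition state and C6-C1 at 1.48 Å at the product end of the path.

Now, what does the climb cost? Both energies and geometries are those of a neural network potential named OrbMol v2. Barriers start from the reactant-side minimum, as gas-phase free energy (low modes treated after Grimme, 1 atm and 298 K). The calculation arrives at a 2.4 kcal/mol barrier. And where does the step finish? It comes out at a reaction energy of -33.5 kcal/mol from the first minimum to the last. The barrier rests on a single initial conformer. The potential imitates ωB97M-V in def2-TZVPD.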